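In `C[N+:9]([B-:7](F)(F)[CH2:8][C:3](c1c(F)c(F)c(F)c(F)c1F)=[CH2:5])=[CH2:6]>>C[N:9]([B:7](F)F)[CH2:6][CH2:5][C:3](c1c(F)c(F)c(F)c(F)c1F)=[CH2:8]`, the structure on the left carries a methyl group on N9 and two fluorines on B7, while C3, the inner carbon of the allyl unit, bears the pentafluorophenyl ring. C5 is the methylene end of the carbon-carbon double bond, and C6 is the methylene end of the carbon-nitrogen double bond. Formal charges stand on N9 (plus) and B7 (minus), and the right-hand structure has none.

As drawn, from left to right, this step is a transfer of the allyl group from boron to the imine carbon within the adduct of an allylborane with an imine, over a ring of six, giving an aminoborane.

Comparing the two sides, C5-C6 forms and C8-B7 breaks. C3-C8 rises to a double bond, C5-C3 drops to a single bond, and N9-C6 drops to a single bond. Two questions stand open. Do the making of C5-C6 and the breaking of C8-B7 run as one event, or as separate events along the path? And how much of each change has been done at the saddle point?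

The saddle point, with a single imaginary frequency of 478i cm-1, has the six reacting atoms in a boat. The two ends of the path supply the reference distances, a C8-B7 distance of 1.62 Å at the reactant end of the path and a C5-C6 distance of 1.55 Å at the product end of the path. Between them, the optimised structure has 2.10 Å for C5-C6 and 1.90 Å for C8-B7 at the transition state.

How far has each bond come in terms of its electrons? The charges are IAO charges and the bond orders are of Wiberg's kind, in the IAO basis, at B3LYP-D3(BJ)/def2-SVP. C5-C6 stands at 46% of its change in bond order at the transition state, and C8-B7 stands at 39% of its change in bond order. On average the two forming and breaking bonds stand at 42% of their change in bond order, and the saddle point is central. Along the path C5-C6 and C8-B7 change together, and along the path the bonds change in one stage.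

What of the remaining bonds of the ring? The saddle point shows a bond order of 1.32 for C3-C8 at the transition state, a bond order of 1.41 for C5-C3 and a bond order of 1.39 for N9-C6. B7-N9, drawn single on both sides, stands at a bond order of 0.89 for B7-N9.

What happens to the charge on the two carbons that exchange partners? For the imine carbon, the calculation sets a charge of -0.04 e on C6 at the reactant end of the path beside a charge of -0.10 e on C6 at the transition state. For the carbon leaving boron, the corresponding pair is a charge of -0.42 e on C8 at the reactant end of the path and a charge of -0.39 e on C8 at the transition state.

How high is the climb to this saddle point, and where does the step end? What follows is electronic energy with zero-point energy at ωB97X-D/def2-SVP on geometries from B3LYP-D3(BJ)/def2-SVP in the gas phase, with each barrier counted from the minimum at the reactant end of the path, wherever nothing else is named. The climb comes out as a 17.7 kcal/mol barrier in electronic energy with zero-point energy above the minimum at the reactant end of the path at ωB97X-D/def2-SVP//B3LYP-D3(BJ)/def2-SVP in the gas phase. The aminoborane `C=C(CCN(C)B(F)F)c1c(F)c(F)c(F)c(F)c1F` closes the step, with a reaction energy of -19.6 kcal/mol in electronic energy with zero-point energy between the minima at the two ends of the path at ωB97X-D/def2-SVP//B3LYP-D3(BJ)/def2-SVP in the gas phase.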